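`CCOC(=O)[C:9]#[N+:4][O-:2].FC(F)(F)[C:3]#[CH:8]`

Good morning, everyone. Look at what is drawn on each reacting atom. In the nitrile oxide, C9 carries the ethyl ester group and is bonded to N4, which in turn carries O2. In the alkyne, C3 carries the trifluoromethyl group, and C8 at the other end carries a hydrogen. Here is the reaction: `CCOC(=O)[C:9]#[N+:4][O-:2].FC(F)(F)[C:3]#[CH:8]>>CCOC(=O)[c:9]1[n:4][o:2][cH:8][c:3]1C(F)(F)F`. Which bonds must form? C9-C3 and O2-C8 form. Trace the product ring and you pass through C9, N4, O2, C8 and C3, then back to C9. The step drawn here, read from left to right, is a 1,3-dipolar cycloaddition of a nitrile oxide to an alkyne.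

How high is the barrier of this step? And when somebody quotes that barrier, which number do they mean? One saddle point can carry several numbers, so let us fix a convention. The level is ωB97M-V/def2-TZVP//B3LYP-D3(BJ)/def2-SVP in the gas phase, the energies are given in electronic energy and a barrier is counted from the separated molecules, unless something else is named. On that footing, the calculation gives this step an 11.7 kcal/mol barrier in electronic energy above the separated molecules at ωB97M-V/def2-TZVP//B3LYP-D3(BJ)/def2-SVP in the gas phase.

Now keep the saddle point and walk through the kinds of energy. What do you get once zero-point energy comes in? The step then has a 12.3 kcal/mol barrier in electronic energy with zero-point energy above the separated molecules at ωB97M-V/def2-TZVP//B3LYP-D3(BJ)/def2-SVP in the gas phase. On the method of the optimisation, going from electronic energy to electronic energy with zero-point energy at B3LYP-D3(BJ)/def2-SVP in the gas phase moves the barrier, counted from the separated molecules, by 0.6 kcal/mol: the two values count as about the same.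

And with enthalpy? Next comes an 11.9 kcal/mol barrier in enthalpy above the separated molecules at ωB97M-V/def2-TZVP//B3LYP-D3(BJ)/def2-SVP in the gas phase. For comparison, going from electronic energy to enthalpy at B3LYP-D3(BJ)/def2-SVP in the gas phase moves the barrier, counted from the separated molecules, by 0.2 kcal/mol: the two values count as about the same.

What about free energy? Here you meet a 24.4 kcal/mol barrier in free energy (harmonic, 1 atm) above the separated molecules at ωB97M-V/def2-TZVP//B3LYP-D3(BJ)/def2-SVP in the gas phase. On the optimisation method, going from electronic energy to free energy (harmonic, 1 atm) at B3LYP-D3(BJ)/def2-SVP in the gas phase raises the barrier, counted from the separated molecules, by 12.7 kcal/mol.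

Now treat the low modes differently. That treatment gives a 25.3 kcal/mol barrier in free energy (low modes after Grimme, 1 atm) above the separated molecules at ωB97M-V/def2-TZVP//B3LYP-D3(BJ)/def2-SVP in the gas phase. Beside it stands the matching shift: going from electronic energy to free energy (low modes after Grimme, 1 atm) at B3LYP-D3(BJ)/def2-SVP in the gas phase raises the barrier, counted from the separated molecules, by 13.6 kcal/mol.

One more choice remains. A standard state is the reference concentration assigned to each dissolved species when its free energy is quoted. Change it for the harmonic treatment and you have a 22.6 kcal/mol barrier in free energy (harmonic, 1 M) above the separated molecules at ωB97M-V/def2-TZVP//B3LYP-D3(BJ)/def2-SVP in the gas phase. Again on the optimisation method, going from electronic energy to free energy (harmonic, 1 M) at B3LYP-D3(BJ)/def2-SVP in the gas phase raises the barrier, counted from the separated molecules, by 10.9 kcal/mol. Change it for the low-mode treatment and you have a 23.4 kcal/mol barrier in free energy (low modes after Grimme, 1 M) above the separated molecules at ωB97M-V/def2-TZVP//B3LYP-D3(BJ)/def2-SVP in the gas phase. The matching shift reads across: going from electronic energy to free energy (low modes after Grimme, 1 M) at B3LYP-D3(BJ)/def2-SVP in the gas phase raises the barrier, counted from the separated molecules, by 11.7 kcal/mol.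

What happens if you keep the geometries and change the method? The barrier in electronic energy above the separated molecules in the gas phase, always with the saddle point and the minima on both sides as optimised at B3LYP-D3(BJ)/def2-SVP, comes to 7.0 kcal/mol at B3LYP-D3(BJ)/def2-SVP, 11.6 kcal/mol at B3LYP/6-31G(d), 9.7 kcal/mol at M06-2X/6-31G(d), 13.0 kcal/mol at ωB97X-D/6-311+G(d,p) and 11.7 kcal/mol at ωB97M-V/def2-TZVP. Take the shifts one at a time. To begin with, in electronic energy in the gas phase, the change from B3LYP-D3(BJ)/def2-SVP to B3LYP/6-31G(d)//B3LYP-D3(BJ)/def2-SVP raises the barrier, counted from the separated molecules, by 4.6 kcal/mol. Next, in electronic energy in the gas phase, the change from B3LYP-D3(BJ)/def2-SVP to M06-2X/6-31G(d)//B3LYP-D3(BJ)/def2-SVP raises the barrier, counted from the separated molecules, by 2.7 kcal/mol. Finally, in electronic energy in the gas phase, the change from B3LYP-D3(BJ)/def2-SVP to ωB97X-D/6-311+G(d,p)//B3LYP-D3(BJ)/def2-SVP raises the barrier, counted from the separated molecules, by 6.0 kcal/mol.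

Where does the step lead? The step has a reaction energy of -78.9 kcal/mol in electronic energy between the minima at the two ends of the path at B3LYP-D3(BJ)/def2-SVP in the gas phase. It also has a reaction energy of -85.0 kcal/mol in electronic energy between the minima at the two ends of the path at ωB97M-V/def2-TZVP//B3LYP-D3(BJ)/def2-SVP in the gas phase.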